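In `CCC[C:9]#[N+:4][S-:3].c1cc([C:5]#[CH:7])co1>>CCC[c:9]1[n:4][s:3][cH:7][c:5]1-c1ccoc1` a propyl chain sits on C9, the carbon triple-bonded to N4, and S3 stands at the other end of that short chain. As drawn, N4 carries a formal positive charge and S3 a formal negative one. On the alkyne, a furan ring sits on C5, attached through one of its ring carbons, while C7 carries a single hydrogen.

As drawn, from left to right, this step is a 1,3-dipolar cycloaddition of a nitrile sulfide to an alkyne.

Which bonds change as drawn? C9-C5 forms and S3-C7 forms. These two new bonds close a five-membered ring of S3, N4, C9, C5 and C7. The triple bonds C9-N4 and C5-C7 of the left side end up inside that ring. The propyl chain and the furan ring now stand on neighbouring ring atoms, C9 and C5.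

The saddle point and the minima on both sides were optimised at B3LYP-D3(BJ)/def2-SVP, and every other level named below is a single point on those geometries. Two questions stay open: how high is the barrier, and how far does that number differ from level to level? Barriers are counted from the separated molecules; unless something else is named they are given in electronic energy, in the gas phase, at B3LYP-D3(BJ)/def2-SVP.

How high is it at the level of the geometries? The calculation finds a 7.0 kcal/mol barrier in electronic energy above the separated molecules at B3LYP-D3(BJ)/def2-SVP in the gas phase. And the step as a whole? Its balance is a reaction energy of -78.9 kcal/mol in electronic energy between the separate, relaxed molecules of the two sides at B3LYP-D3(BJ)/def2-SVP in the gas phase.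

What does a second functional on the same basis set give? On those geometries the single points yield a 6.1 kcal/mol barrier in electronic energy above the separated molecules at PBE0-D3(BJ)/def2-SVP//B3LYP-D3(BJ)/def2-SVP in the gas phase. For the whole step they give a reaction energy of -89.0 kcal/mol in electronic energy between the separate, relaxed molecules of the two sides at PBE0-D3(BJ)/def2-SVP//B3LYP-D3(BJ)/def2-SVP in the gas phase. Set against B3LYP-D3(BJ)/def2-SVP, PBE0-D3(BJ)/def2-SVP//B3LYP-D3(BJ)/def2-SVP moves the barrier, counted from the separated molecules, by 0.9 kcal/mol, which counts as about the same, both in electronic energy in the gas phase.

The next level differs from the geometries' own in functional and in basis set alike. What barrier belongs to it? On those geometries the answer is a 13.0 kcal/mol barrier in electronic energy above the separated molecules at M06-2X/def2-TZVP//B3LYP-D3(BJ)/def2-SVP in the gas phase. Its figure for the step as a whole is a reaction energy of -77.5 kcal/mol in electronic energy between the separate, relaxed molecules of the two sides at M06-2X/def2-TZVP//B3LYP-D3(BJ)/def2-SVP in the gas phase. Set against B3LYP-D3(BJ)/def2-SVP, M06-2X/def2-TZVP//B3LYP-D3(BJ)/def2-SVP raises the barrier, counted from the separated molecules, by 6.0 kcal/mol, both in electronic energy in the gas phase.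

One level remains, with a functional and a basis set of its own. What stands there? On the same geometries the calculation arrives at a 12.1 kcal/mol barrier in electronic energy above the separated molecules at ωB97X-D/6-311+G(d,p)//B3LYP-D3(BJ)/def2-SVP in the gas phase. The balance of the step reads as a reaction energy of -80.4 kcal/mol in electronic energy between the separate, relaxed molecules of the two sides at ωB97X-D/6-311+G(d,p)//B3LYP-D3(BJ)/def2-SVP in the gas phase. Set against B3LYP-D3(BJ)/def2-SVP, ωB97X-D/6-311+G(d,p)//B3LYP-D3(BJ)/def2-SVP raises the barrier, counted from the separated molecules, by 5.1 kcal/mol, both in electronic energy in the gas phase.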